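`N/[C:4]([OH:2])=[C:6](\N)[CH:7]=O`

Two carbons joined by a double bond, C4 and C6, carry all the groups of the reactant: C4 bears an amino group and a hydroxyl group, whose oxygen is O2, and C6 bears an amino group and a formyl group, whose carbon is C7. The reaction is drawn as `N/[C:4]([OH:2])=[C:6](\N)[CH:7]=O>>N[C:4]#[C:6]N.O=[CH:7][OH:2]`. The class of this step gathers steps that start from one molecule, drawn from a public data set and recomputed at one level, in each of which, as here, a carbon-oxygen bond forms, a carbon-carbon bond breaks, a carbon-oxygen bond breaks and a carbon-carbon double bond becomes a triple bond. For the class it counts which bonds change and which of them share an atom, nothing else in the molecule; no member has more than 10 non-hydrogen atoms. The reactant holds seven non-hydrogen atoms: three carbons, two nitrogens and two oxygens. O2 and C7 stand three bonds apart along the chain O2, C4, C6, C7. C7 carries one hydrogen and a doubly bonded oxygen, and C6-C7 is its one link to the carbon chain. Four bonds change. C7-O2 is the new bond, joining the hydroxyl oxygen to the formyl carbon. C6-C7 and C4-O2 break, and C4-C6 rises to a triple bond. At the saddle point the reacting atoms C4, C6, C7 and O2 form a ring of four atoms. Two molecules result. One is formic acid, `O=[CH:7][OH:2]`, in which C7 now bears the hydroxyl group beside its hydrogen and its doubly bonded oxygen. The other is diaminoacetylene, `N[C:4]#[C:6]N`, whose new triple bond joins C4 and C6, each now bearing one amino group and nothing else. Measured from the minimum at the reactant end of the path, the two barriers share one level, B3LYP-D3(BJ)/def2-SVP in the gas phase, which also gave geometries and harmonic frequencies; in this class one molecule passes through the saddle point. To the electronic barrier is added the change in zero-point energy, the energy that a molecule's vibrations keep even at absolute zero. For this step the calculation gives 72.5 kcal/mol in electronic energy and 70.9 kcal/mol with zero-point energy: its correction is -1.6 kcal/mol. 78 of this class's steps give a median correction of -3.4 kcal/mol; their middle four fifths span -4.2 kcal/mol to -2.4 kcal/mol; the step told here lies over that range. With 3.4 kcal/mol taken off, the electronic barrier met the barrier with zero-point energy within 1.0 kcal/mol in at least four of five counted steps; the same serves for a further step of the class. Checked on this step itself: 69.1 kcal/mol from the rule, 70.9 kcal/mol from the calculation, a distance of 1.8 kcal/mol, outside the margin.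

How often such an estimate holds was counted on some computed cases of the class; for further cases it may hold less often.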